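`C[C:5](C)=[C:8]=O.CC(C(C)C)=[C:3]=[O:2]`

Two methyl groups sit on C5 of `C[C:5](C)=[C:8]=O`, and C5 is double-bonded to C8, which carries the oxygen of that ketene. In `CC(C(C)C)=[C:3]=[O:2]` the reacting pair is C3 and O2: C3 is double-bonded to O2, and the carbon next to C3 bears a methyl group and an isopropyl group. The reaction as drawn is `C[C:5](C)=[C:8]=O.CC(C(C)C)=[C:3]=[O:2]>>C/C(C(C)C)=[C:3]1/[C:5](C)(C)[C:8](=O)[O:2]1`.

As drawn, from left to right, this step is a [2+2] cycloaddition of two ketenes to a 4-alkylidene beta-lactone (the diketene type).

Reading across the arrow, two bonds form, C5-C3 and C8-O2. C5-C8 drops to a single bond, and C3-O2 drops to a single bond as well. The product holds a four-membered ring of C3, C5, C8 and O2. The two methyl groups stay on C5, C8 carries a carbonyl oxygen, and C3 keeps its double bond to the carbon with the methyl and isopropyl groups. What the structures leave open is how high the barrier is, and how far that number differs from level to level.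

The saddle point of this step and the minima on both sides were optimised at B3LYP-D3(BJ)/def2-SVP, in the gas phase; every other level here is a single point on those structures. How high is the barrier at the level of the optimisation? What follows is electronic energy at B3LYP-D3(BJ)/def2-SVP in the gas phase wherever nothing else is named, with each barrier counted from the separated molecules. For this step, the calculation finds a barrier of 22.1 kcal/mol in electronic energy above the separated molecules at B3LYP-D3(BJ)/def2-SVP in the gas phase.

What do the single points give for that same saddle point? The first comes to a barrier of 28.8 kcal/mol in electronic energy above the separated molecules at B3LYP/6-31G(d)//B3LYP-D3(BJ)/def2-SVP in the gas phase. The next one comes to a barrier of 19.5 kcal/mol in electronic energy above the separated molecules at PBE0-D3(BJ)/def2-SVP//B3LYP-D3(BJ)/def2-SVP in the gas phase.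

What does the product come to against the two separate ketenes at these levels? The level of the optimisation has a reaction energy of -35.2 kcal/mol in electronic energy between the separate, relaxed molecules of the two sides at B3LYP-D3(BJ)/def2-SVP in the gas phase. The first single point has a reaction energy of -29.8 kcal/mol in electronic energy between the separate, relaxed molecules of the two sides at B3LYP/6-31G(d)//B3LYP-D3(BJ)/def2-SVP in the gas phase. The next one has a reaction energy of -43.0 kcal/mol in electronic energy between the separate, relaxed molecules of the two sides at PBE0-D3(BJ)/def2-SVP//B3LYP-D3(BJ)/def2-SVP in the gas phase.

How far does each single point stand from the level of the optimisation, for the barrier? For the first of them, going from B3LYP-D3(BJ)/def2-SVP to B3LYP/6-31G(d)//B3LYP-D3(BJ)/def2-SVP, in electronic energy in the gas phase, raises the barrier, counted from the separated molecules, by 6.7 kcal/mol. For the second, going from B3LYP-D3(BJ)/def2-SVP to PBE0-D3(BJ)/def2-SVP//B3LYP-D3(BJ)/def2-SVP, in electronic energy in the gas phase, lowers the barrier, counted from the separated molecules, by 2.6 kcal/mol.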